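`CC(C)[C:1](=O)[O:3]/[C:2](C)=[CH:4]\[C:7](C)=[N:9]\C`

The bonds to be made and broken are N9-C1 and O3-C1, in the reaction `CC(C)[C:1](=O)[O:3]/[C:2](C)=[CH:4]\[C:7](C)=[N:9]\C>>CC(C)[C:1](=O)[N:9](C)/[C:7](C)=[CH:4]\[C:2](C)=[O:3]`. As drawn, from left to right, this step is a 1,5-shift of an acyl group from oxygen to nitrogen.

On the left stands an enol ester: O3 links the acyl carbon C1 to the vinylic carbon C2, and C1 carries its carbonyl oxygen and an isopropyl group. C2 bears a methyl group and is double-bonded to C4, a carbon with one hydrogen. C4 is joined to C7, which bears another methyl group and is double-bonded to N9, the imine nitrogen, whose remaining substituent is a methyl group. As drawn, O3 and C7 stand cis across the double bond at C4. On the right stands an amide whose nitrogen N9 carries the acyl carbon C1, a methyl group and C7. C7 is double-bonded to C4, and C4 is singly bonded to C2, the carbonyl carbon of a methyl ketone with O3 as its oxygen. N9 and C2 stand cis across that double bond. N9-C1 is the new bond, and O3-C1 is lost. C2-O3 rises to a double bond, C4-C2 drops to a single bond, C7-C4 rises to a double bond, and N9-C7 drops to a single bond.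

One set of geometries, optimised at B3LYP-D3(BJ)/def2-SVP, serves both levels; reaction energies are differences between the reactant and the product, each at its lowest located minimum; all energies are electronic energies in the gas phase. From B3LYP-D3(BJ)/def2-SVP to B3LYP-D3(BJ)/def2-TZVP this step's reaction energy goes from -11.3 kcal/mol to -10.0 kcal/mol; that is a shift of +1.3 kcal/mol. For this class (156 counted steps), the shift has its median at +1.5 kcal/mol; +0.6 kcal/mol to +2.4 kcal/mol holds eight of ten; among those counted, this step lies inside that span. For a further step of this class, the estimate of the reaction energy at B3LYP-D3(BJ)/def2-TZVP is the value at B3LYP-D3(BJ)/def2-SVP plus 1.5 kcal/mol, usually to within 0.9 kcal/mol (how far that span reaches from its median); that margin is on the change of level alone; 0.9 kcal/mol of margin on a median of 1.5 kcal/mol is more than half: what carries to a further step is the direction of the shift more than its size. Applied to this step, the rule turns -11.3 kcal/mol into -9.8 kcal/mol (plus 1.5 kcal/mol); at B3LYP-D3(BJ)/def2-TZVP the calculation gives -10.0 kcal/mol, a gap of 0.2 kcal/mol, inside the margin; taken over unchanged, the value at B3LYP-D3(BJ)/def2-SVP would lie 1.3 kcal/mol from the one at B3LYP-D3(BJ)/def2-TZVP.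

How often such an estimate holds was counted on some computed cases of the class; for further cases it may hold less often.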